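Five bonds have to change in `C[C@@H:3]1[CH:4]=[C:1](OC(F)(F)F)[CH2:5][S:9]1(=O)=O>>C/[CH:3]=[CH:4]\[C:1](OC(F)(F)F)=[CH2:5].O=[S:9]=O`: C3-S9 and C5-S9 have to break, and C3-C4, C1-C5 and C4-C1 have to change their order.

As drawn, from left to right, this step is a cheletropic loss of sulfur dioxide from a 3-sulfolene to a diene.

What is the reactant? The reactant `C[C@@H:3]1[CH:4]=[C:1](OC(F)(F)F)[CH2:5][S:9]1(=O)=O` is a five-membered ring of S9, C3, C4, C1 and C5. S9 carries two doubly bonded oxygen atoms and is joined to both C3 and C5. The ring holds one carbon-carbon double bond, between C4 and C1.

What sits on the reacting atoms? C3 bears a methyl group and one hydrogen, and it is the one stereocentre of the reactant as drawn. C4 bears one hydrogen. C1 bears the trifluoromethoxy group, attached through its oxygen atom. C5 is a methylene carbon with two hydrogens.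

How do the two carbons on sulfur differ as drawn? C3 carries the methyl group, whereas C5 carries hydrogens alone. C1, the carbon with the trifluoromethoxy group, is bonded directly to C5 and reaches C3 through C4.

What becomes of the sulfur? C3-S9 breaks and C5-S9 breaks, and S9 departs with its two oxygen atoms as sulfur dioxide, `O=S=O`. Two bonds break in this step, and the sheetless count of new connections between separate atoms is zero: every carbon-carbon link of the diene is already present in the ring.

What becomes of the carbon skeleton? The ring is opened, and the carbons stay behind as the diene `[CH2:5]=[C:1](/[CH:4]=[CH:3]\C)OC(F)(F)F`. C3-C4 rises to a double bond. C1-C5 rises to a double bond. C4-C1 drops to a single bond, and it now joins the two double bonds of the diene.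

What do the reacting atoms bear in the diene? C5 is a methylene end. C1 still holds the trifluoromethoxy group, and C3 still holds the methyl group and its hydrogen. C3 is a stereocentre no longer, and the double bond C3-C4 is drawn with the methyl group and C1 on the same side.

A bond's progress is the share made of its change in Wiberg bond order from end to end of the path; the energies, electronic, in the gas phase, at B3LYP-D3(BJ)/def2-SVP, count from the minimum at the reactant end of the path. The barrier comes to 22.0 kcal/mol, the reaction energy to -0.8 kcal/mol. The saddle point in numbers: C3-S9 2.43 Å (bond order 0.28) and C5-S9 2.26 Å (bond order 0.37).

There the two breaking bonds have come 57% of their way on the mean; in its class, 408 steps computed alike, the median is 54% and eight of ten lie between 50% and 58%: this step lies at the upper edge of that span, within a point of its end. Cut in two at their median reaction energy, +1.1 kcal/mol, these steps stand so: the half with the lower reaction energies has its saddle points at a median of 54%, the other half at 55%: within a point of each other: in this class the two halves do not part; this step is of the half with the lower reaction energies. Beside two other classes computed alike, from the most downhill on, each with its median reaction energy and the median of how far the bonds have come at its saddle points: a Curtius rearrangement, 165 steps: -47.7 kcal/mol, 35%; a 1,3-dipolar cycloaddition of a diazo compound to an alkene, 657 steps: -23.3 kcal/mol, 34%; this step's class, 408 steps: +1.1 kcal/mol, 54%. In this step's class the bonds have come within 4 points of the class's median in eight of ten or more of the steps: so much to allow for on a next step of the class. On the same geometries the more reliable ωB97M-V/def2-TZVP gives this step a barrier of 36.7 kcal/mol and a reaction energy of +12.4 kcal/mol. In electronic energy the step is therefore uphill, not downhill. At ωB97M-V/def2-TZVP the median reaction energy for this step's class would be about +14 kcal/mol in place of +1.1 kcal/mol. At ωB97M-V/def2-TZVP the median reaction energy for the Curtius rearrangement would be about -56 kcal/mol in place of -47.7 kcal/mol. At ωB97M-V/def2-TZVP the median reaction energy for the 1,3-dipolar cycloaddition of a diazo compound to an alkene would be about -31 kcal/mol in place of -23.3 kcal/mol.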